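I begin with the bonds that form and break, and I set the whole step down first: `CN(N=O)C(C)(C)C[C:6](C)=[O:5].[RuH:4]<-1<-2<-3<-4<-5<-6(<-[c]7(C)[cH]1[cH]5[c]2([cH]4[cH]37)C(C)C)[N](CC[NH2:1]6)S(=O)(C)=O>>CN(N=O)C(C)(C)C[C@@H:6](C)[OH:5].[Ru:4]<-1<-2<-3<-4<-56([N](CC[NH:1]6)S(C)(=O)=O)<-[cH]6[c]1([cH]5[cH]2[c]4(C)[cH]63)C(C)C`. In the drawing C6-H4 and O5-H1 form while Ru4-H4 and N1-H1 break. As drawn, the step is a transfer of two hydrogens, one from ruthenium and one from nitrogen, to a carbonyl group. I look at the metal next, and at the start Ru4 holds cymene and a mesylated ethylenediamine. The cymene ring sits side-on on Ru4. The diamine closes a five-membered ring with the metal, through N1 and the sulfonamide nitrogen. Ru4-N1 is a bond, and H4 and H1 sit on its ends. The partner is a ketone: C6 carries O5, a methyl group and a chain ending in a nitrosamine group. Energies and geometries stem from OrbMol v2, a neural network potential.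

The drawing leaves me with questions. Do the partners stay together? How far has each hydrogen travelled at the top of the path? Do they move as a pair, or does the hydride go alone and stop? Does the carbonyl stretch on the way? What does the step cost, and where does it end?

I take the points in order, with the ketone and the complex as drawn before the step. The two drawn molecules form a single complex at the start and at the end. Bond lengths at the start and the end are left out, as too few were checked.

Now I go to the top of the path. At the saddle point C6-H4 comes to 1.25 Å, and Ru4-H4 is 1.99 Å at the transition state. O5-H1 comes to 1.39 Å at the saddle point, and at the saddle point N1-H1 stands at 1.13 Å. O5-C6 is 1.32 Å in the transition structure, and Ru4-N1 is 2.09 Å in the transition structure. The angle Ru4-H4-C6 is 148° in the transition structure, and at the saddle point the angle N1-H1-O5 comes to 166°. At the saddle point the hydride lies nearer to carbon than to the metal but still bridges both, and the proton is on the move. The path runs through to the alcohol, and it is less sure that no ion pair, with the hydride alone moved, lies on the way behind a saddle point of its own.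

After the step, C6 is a stereocentre in a secondary alcohol, and Ru4 keeps its cymene ring and its diamine.

I turn to the energies. OrbMol v2 aims to copy ωB97M-V/def2-TZVPD; a small network trained at that level on similar steps corrected its electronic energies. Electronic energies hold no zero-point energy, while a hydrogen moves in this step. Energies are gas-phase electronic energy, counted from the starting form. The step demands a 23.8 kcal/mol barrier. A single conformer and arrangement of the partners was followed, and a lower one is not ruled out. I close the balance here: the end lies 5.9 kcal/mol above the start, and I count 17.9 kcal/mol for the reverse step.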